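On seeing `C[N-:9][N+:2]#[C:4]C(F)(F)F.FC(F)(F)C[C:6]#[CH:8]>>C[n:9]1[n:2][c:4](C(F)(F)F)[c:6](CC(F)(F)F)[cH:8]1`, the forecaster thought of the five-membered ring that would close. I start there and read the drawing slowly.

The step drawn here, read from left to right, is a 1,3-dipolar cycloaddition of a nitrile imine to an alkyne.

Partner A is `C[N-:9][N+:2]#[C:4]C(F)(F)F`, which bears N2, C4 and N9, and partner B is `[CH:8]#[C:6]CC(F)(F)F`, which bears C6 and C8.

I go through the atoms one at a time. N9 carries a methyl group and a formal negative charge. N2 carries a formal positive charge and sits between N9 and C4. C4 is triple-bonded to N2 and carries a trifluoromethyl group. In partner B, C6 and C8 are joined by a triple bond. C6 carries a methylene that leads to a second trifluoromethyl group. C8 is the terminal carbon with its hydrogen.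

Two bonds must form: C4-C6 and N9-C8. The ring in the product then runs N9, N2, C4, C6, C8. Both substituents stay where they were, and C8 keeps its hydrogen. That much I can read without any help.

Now the forecast, step by step. The forecaster reasoned that the trifluoromethyl group on C4 would pull electron density out of partner A. It thought the group on partner B would withdraw mildly as well. The forecaster concluded that neither partner would be strongly activated. It judged that bringing C4 onto the substituted carbon C6 would make this path the harder choice. The barrier should therefore stand above that of the bare parent pair.

Next came the bonds. The forecaster reasoned that the carbon end of partner A would carry the larger frontier coefficient. C4-C6 was expected to be the shorter forming bond, and N9-C8 was expected to be the longer one. Last came the position of the saddle point. The forecaster argued that closing this ring should release a great deal of energy, so the transition state should lie early.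

I have the expectations written down. I leave the drawing and go to the calculation.

What follows is electronic energy at ωB97M-V/def2-TZVP on geometries from B3LYP-D3(BJ)/def2-SVP in the gas phase, with each barrier counted from the separated molecules, wherever nothing else is named.

The barrier comes first. One set of structures, the saddle point and the minima on both sides as optimised at B3LYP-D3(BJ)/def2-SVP, gives a barrier in electronic energy above the separated molecules in the gas phase of 3.2 kcal/mol at B3LYP-D3(BJ)/def2-SVP, 8.3 kcal/mol at B3LYP/6-31G(d), 5.9 kcal/mol at M06-2X/6-31G(d), 6.1 kcal/mol at ωB97X-D/def2-SVP and 8.0 kcal/mol at ωB97M-V/def2-TZVP.

The blind forecast of 13.5 kcal/mol for the barrier in electronic energy above the separated molecules at ωB97M-V/def2-TZVP//B3LYP-D3(BJ)/def2-SVP in the gas phase was 5.5 kcal/mol too high.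

I want to see what the climb costs each partner. The electronic distortion energy of partner A at B3LYP-D3(BJ)/def2-SVP in the gas phase, 10.1 kcal/mol, is larger than that of partner B, 5.1 kcal/mol.

I also want the balance with the attraction between them. The 10.1 kcal/mol of electronic energy to distort partner A, the 5.1 kcal/mol of electronic energy to distort partner B and the electronic interaction energy of -12.0 kcal/mol between them add up to the barrier of 3.2 kcal/mol in electronic energy above the separated molecules at B3LYP-D3(BJ)/def2-SVP in the gas phase.

The whole step has its own figure, and the calculation gives a -118.9 kcal/mol reaction energy at ωB97M-V/def2-TZVP//B3LYP-D3(BJ)/def2-SVP in the gas phase, in electronic energy, between the separate, relaxed molecules of the two sides.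

Now the geometry of the saddle point. The optimised structure has C4-C6 at 2.35 Å at the transition state.

The forecast of 2.20 Å for C4-C6 was 0.15 Å too short, which counts as a hit.

I take the other forming bond. The same structure has N9-C8 at 2.44 Å.

The forecast of 2.42 Å for N9-C8 was 0.02 Å too short, which counts as a hit.

For scale, I look at the ring in the finished molecule, which has C4-C6 at 1.42 Å at the product end of the path and N9-C8 at 1.36 Å.

One question remains, and I need a measure for it. The bond orders are of Wiberg's kind, in the IAO basis and the charges are IAO charges, at B3LYP-D3(BJ)/def2-SVP.

I read the two new bonds by that measure. The bond order of C4-C6 at the transition state, 0.21, and that of N9-C8, 0.19, are about the same.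

I turn to the bonds of the starting molecules, and the saddle point has a bond order of 1.55 for N2-N9 at the transition state, a bond order of 2.01 for C4-N2 and a bond order of 2.65 for C6-C8.

I put the new bonds on a common scale. C4-C6 stands at 16% of its change in bond order, and N9-C8 stands at 14% of its change in bond order.

C4-C6 and N9-C8 are about equally far along at the transition state, with a synchronicity of 0.93 at the transition state.

The two forming bonds have made 15% of their change in bond order on average at the transition state.

The blind forecast that the transition state would be early holds: this is an early transition state.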